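`[CuH:4]<-1(<-[C]2N(c3c(cccc3C)C)C=CN2c2c(cccc2C)C)<-[CH:3](Cc2c(ccc(c2)/C=C/C(=O)/C=C/c2cccc(c2)Br)OC)=[CH2:1]1`

Next to the metal we find a hydrogen, H4, and a terminal alkene held side-on through C3 and C1. We put the whole step on the board.

`[CuH:4]<-1(<-[C]2N(c3c(cccc3C)C)C=CN2c2c(cccc2C)C)<-[CH:3](Cc2c(ccc(c2)/C=C/C(=O)/C=C/c2cccc(c2)Br)OC)=[CH2:1]1>>[Cu:4](<-[C]1N(C=CN1c1c(C)cccc1C)c1c(cccc1C)C)[CH2:1][CH2:3]Cc1c(ccc(/C=C/C(=O)/C=C/c2cc(Br)ccc2)c1)OC`

In the starting complex Cu4 holds a dixylyl imidazolylidene carbene. The alkene carbon C1 carries only its own hydrogens, while C3 carries a benzyl group. That benzyl ring bears a methoxy group and a chain with a central ketone flanked by alkenes, and the chain ends in a bromophenyl ring. We see the ketone, both chain alkenes and every ring come through the step unchanged.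

What happens here is the shift of a hydride from copper to the inner carbon of a bound alkene. As drawn, C3-H4 forms while Cu4-H4 and Cu4-C3 break. The end of the drawing is an alkyl copper complex, with Cu4 on C1 and its carbene ligand still in place.

Now we ask what the drawing leaves open. Which alkene carbon ends up on copper? The direction of addition was fixed by the drawing and not chosen by the calculation, and the direction with Cu4 on C3 is not part of this account. Does the ketone chain compete for the hydrogen? No other reactive group of the molecule was examined. Which spin state do we assign? The complex was treated as a singlet at all three points.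

Behind energies and coordinates stands a neural network potential, OrbMol v2; the potential was trained to reproduce ωB97M-V/def2-TZVPD, and geometries and energies carry a correction from a small network, which learned at that level from related steps but from none that leave copper on the end carbon.

What does the hydrogen do on its way across? Cu4-H4 moves from 1.57 Å in the reactant form to 1.60 Å at the saddle point, and C3-H4 measures 1.61 Å at the transition state. What happens to the carbons that receive it? Cu4-C3 is 2.04 Å in the reactant form and 2.02 Å in the transition structure, and in the reactant form C3-C1 is 1.38 Å, at the saddle point 1.45 Å. No bond lengths are given for the end, as too few were checked.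

Energies are gas-phase electronic energy, measured from the starting form. On the board we now write a 13.6 kcal/mol barrier. A single initial conformer stands behind the barrier. The end lies 18.1 kcal/mol below the start, and we add 31.7 kcal/mol for the reverse step. Zero-point energy is missing from the electronic energies, and a hydrogen moves in this step.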